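Put yourself in the forecaster's seat for a moment. You are handed the structures, the bonds that change, the level, the medium and the question, and you see no number from the calculation. Here is the step as drawn: `N#CC[N:1]=[N+:7]=[N-:9].C=CC(=O)[CH:5]=[CH2:8]>>C=CC(=O)[C@@H:5]1[N:9]=[N:7][N:1](CC#N)[CH2:8]1`. The step drawn here, read from left to right, is a 1,3-dipolar cycloaddition of an azide to an alkene. Partner A is `N#CC[N:1]=[N+:7]=[N-:9]`, which bears N1, N7 and N9, and partner B is `C=CC(=O)[CH:5]=[CH2:8]`, which bears C5 and C8.

What can you read off the drawing? N1 carries the cyanomethyl group, and N9 is the free end of the azide. C5 carries the carbonyl group, and C8 is the methylene end of that vinyl arm. Two bonds form, N1-C8 and N9-C5, and a ring of five atoms closes. The other vinyl arm stays as drawn.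

So what should such a step demand? The forecaster reasoned that the azide must bend and give up its delocalization. It also reasoned that the alkene must lose its conjugation with the carbonyl group. The forecaster thought that the cyanomethyl group on N1 would weaken the azide's donation into partner B. It concluded that all three effects would push the barrier up. And the look of the transition state? The forecaster pictured one of the ordinary central kind. The forecaster reasoned that the nucleophilic N1 would attack C8 and that the electrophilic N9 would close onto C5. It expected N1-C8 to be the shorter of the two forming bonds at the saddle point and N9-C5 the longer.

Now open the calculation. At the saddle point the reacting atoms form a ring of five atoms. The shape is s-cis: the oxygen of the carbonyl group on C5 stands on the same side of its bond to C5 as the double bond C8-C5.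

Look at the new bonds. The optimised structure has N1-C8 measuring 2.01 Å at the transition state. The forecast of 2.05 Å for N1-C8 was 0.04 Å too long, which counts as a hit. The other new bond shows N9-C5 measuring 2.29 Å. On that second distance, the forecast of 2.25 Å for N9-C5 was 0.04 Å too short, which counts as a hit. What do you find in the product? There you have N1-C8 measuring 1.47 Å at the product end of the path and N9-C5 measuring 1.49 Å.

A word on the yardstick for the next question: the bond orders are of Wiberg's kind, in the IAO basis and the charges are IAO charges, at B3LYP-D3(BJ)/def2-SVP. How far have the bonds come at the saddle point? You read an N1-C8 bond order of 0.42 at the transition state and an N9-C5 bond order of 0.29. The bonds within the two partners stand at an N1-N7 bond order of 1.37, an N7-N9 bond order of 2.19 and a C8-C5 bond order of 1.48. N1-C8 stands at 43% of its change in bond order, and N9-C5 stands at 29% of its change in bond order. The two forming bonds have made 36% of their change in bond order on average. Follow the whole path and along the path the bonds change in one stage. As for the look of the saddle point, the blind forecast that the transition state would be central does not hold: the saddle point is early.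

Now you need energies, and one convention covers them: unless something else is named, barriers are counted from the complex of the two partners and given in electronic energy, in the gas phase, at ωB97M-V/def2-TZVP//B3LYP-D3(BJ)/def2-SVP. What does the step deliver overall? The calculation arrives at a reaction energy of -23.2 kcal/mol in electronic energy between the minima at the two ends of the path at ωB97M-V/def2-TZVP//B3LYP-D3(BJ)/def2-SVP in the gas phase. What is the price of reshaping the two partners? The electronic distortion energy of partner A at B3LYP-D3(BJ)/def2-SVP in the gas phase, 19.4 kcal/mol, is larger than that of partner B, 6.9 kcal/mol. Set against that price stands an electronic interaction energy of -18.2 kcal/mol between the two distorted partners at the transition state at B3LYP-D3(BJ)/def2-SVP in the gas phase.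

How high is the climb, then? One figure to note is a barrier that comes to 8.2 kcal/mol in electronic energy above the separated molecules at B3LYP-D3(BJ)/def2-SVP in the gas phase. The figure you have been waiting for is a barrier that comes to 20.5 kcal/mol in electronic energy above the complex of the two partners at ωB97M-V/def2-TZVP//B3LYP-D3(BJ)/def2-SVP in the gas phase. The blind forecast of 23.0 kcal/mol for the barrier in electronic energy above the complex of the two partners at ωB97M-V/def2-TZVP//B3LYP-D3(BJ)/def2-SVP in the gas phase was 2.5 kcal/mol too high.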